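`C/[N+:3]([O-:5])=[CH:9]/C#N.FC(F)(F)[C:7]#[CH:4]>>C[N:3]1[O:5][C:7](C(F)(F)F)=[CH:4][C@@H:9]1C#N`

`CC/[CH:9]=[N+:3](/C)[O-:5].FC(F)(F)[C:7]#[CH:4]>>CC[C@@H:9]1[N:3](C)[O:5][C:7](C(F)(F)F)=[CH:4]1`

Read from left to right, both reactions drawn here are of one class: each is a 1,3-dipolar cycloaddition of a nitrone to an alkyne.

Same in both: the alkyne and the core of the nitrone. The alkyne is terminal, with hydrogen on C4 and a trifluoromethyl group on C7, and C4-C7 is drawn as a triple bond. The nitrone has a C9-N3 double bond, a methyl group and a formal positive charge on N3, and O5 bound to N3 with a formal negative charge. C9 carries one hydrogen. In the cyano member and the ethyl member alike, the same labelled atoms react: two bonds form, C9-C4 and O5-C7, and no bond is drawn as breaking. C9-N3 drops to a single bond in the same step, and C4-C7 is drawn double in the product. What differs is the one group on C9: a cyano group in the cyano member, an ethyl group in the ethyl member. It sits directly on a reacting atom, the carbon that takes the new bond to C4, and it stays there in the product. Each product is a neutral ring of five atoms, running N3, O5, C7, C4, C9, and C9 is a drawn stereocentre.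

Each structure is the one optimised in the gas phase, and the solvent model is laid on it by a single point; a gap is called only where it is larger than 1.0 kcal/mol; the barriers are told in electronic energy, all of them at B3LYP-D3(BJ)/def2-SVP; either member's barrier starts from the separated molecules. The cyano member comes to a barrier of 8.1 kcal/mol in the gas phase, the ethyl member to one of 4.8 kcal/mol; the ethyl member's is the lower by 3.3 kcal/mol. The cyano member's barrier stands at 10.2 kcal/mol and the ethyl member's at 6.7 kcal/mol in a conductor-like polarizable continuum model of acetonitrile; the ethyl member's is the lower by 3.5 kcal/mol. Going from the gas phase to the conductor-like model of acetonitrile, the barrier of the cyano member moves by +2.1 kcal/mol, that of the ethyl member by +1.9 kcal/mol: the gap (the ethyl member's barrier less the cyano member's) goes from -3.3 kcal/mol to -3.5 kcal/mol and so moves by 0.2 kcal/mol. Taking the counted pairs of the class together, 266 pairs of 274 reactions, 4.0 kcal/mol is the median size of a barrier's move and 0.4 kcal/mol that of a gap's; eight of ten gaps move by 0.8 kcal/mol or less; the order that is called in the gas phase, in 183 pairs, stands in the conductor-like model of acetonitrile in 162, is turned round in 1 and is too close to call in 20; this pair is one of those counted. Turning to a further pair of the class, the gap in the conductor-like model of acetonitrile is estimated as the gap in the gas phase, plus or minus 0.8 kcal/mol in eight cases of ten; against a gap's 0.4 kcal/mol, a barrier's own median move is 4.0 kcal/mol: twice as much or more; what is counted is how the change of medium carries through a pair, not the error of the continuum model. This pair's gap moves by 0.2 kcal/mol, within the 0.8 kcal/mol that eight of ten keep; and the order stands: the lower barrier is the ethyl member's in the gas phase and in the conductor-like model of acetonitrile.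

How often such an estimate holds was counted on some computed cases of the class; for further cases it may hold less often.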